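As drawn in `C/[N+:2]([CH2-:3])=[CH:4]/C#N.CO[CH:5]=[CH2:7]>>CO[C@H:5]1[CH2:3][N:2](C)[C@H:4](C#N)[CH2:7]1`, a methyl group sits on N2, a cyano group on C4 and a methoxy group on C5, while C3 and C7 carry hydrogen alone. The step drawn here, read from left to right, is a 1,3-dipolar cycloaddition of an azomethine ylide to an alkene. The ylide `C/[N+:2]([CH2-:3])=[CH:4]/C#N` is a three-atom unit. N2, with a formal positive charge, stands at its centre, joined by a single bond to the methylene carbon C3, which has the formal negative charge, and by a double bond to C4, which bears one hydrogen and the cyano group. The alkene `CO[CH:5]=[CH2:7]` is methyl vinyl ether: C5 bears one hydrogen and, through oxygen, the methyl group of the methoxy unit, and C7 is a methylene end with two hydrogens. Each end of the ylide has its partner in the alkene. The bond C3-C5 forms between the methylene carbon of the ylide and the methoxy-bearing carbon of the alkene. The bond C4-C7 forms between the cyano-bearing carbon of the ylide and the methylene end of the alkene. C7-C5 drops to a single bond, and so does N2-C4. Two bonds form, and none breaks. The product `CO[C@H:5]1[CH2:3][N:2](C)[C@H:4](C#N)[CH2:7]1` is a pyrrolidine, a five-membered ring of C3, N2, C4, C7 and C5. The formal charges of the ylide are gone: N2 is a neutral amine nitrogen with its methyl group, C3 and C7 are ring methylene groups, and C4 and C5 are stereocentres as drawn, each with one hydrogen and its original group. Electronic energies in the gas phase, barriers from the separated molecules; both levels on geometries from B3LYP-D3(BJ)/def2-SVP. From B3LYP-D3(BJ)/def2-SVP to B3LYP-D3(BJ)/def2-TZVP this step's barrier goes from 3.8 kcal/mol to 7.2 kcal/mol: by +3.4 kcal/mol. Of its class 61 steps are computed alike: for them that move has a median of +3.4 kcal/mol, and eight of ten lie between +2.9 kcal/mol and +4.0 kcal/mol: this step lies inside that span. A next step of this class computed alike: its barrier at B3LYP-D3(BJ)/def2-SVP plus the class's median, give or take 0.6 kcal/mol, is what to expect at B3LYP-D3(BJ)/def2-TZVP: it held in eight of ten or more of these steps. For this step too the sum came within the allowance: 7.2 kcal/mol, 0.0 kcal/mol from its barrier at B3LYP-D3(BJ)/def2-TZVP.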